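A: On seeing `C/C=N/C(C)(N)NC`, the forecaster thought of a hydrogen that would cross a ring. Read the labels in `C/[CH:8]=[N:6]/[C:5](C)(N)[NH:9][CH3:7]`. H7 sits on the methyl carbon C7, C7 is bonded to N9, N9 to C5, C5 to N6, and N6 is double-bonded to C8.

B: What has to change?

A: C7-H7 breaks, C8-H7 forms, and C5-N9 breaks. The products as drawn are `CC/N=C(/C)N` and `C=N`. The reacting atoms form a ring of six atoms at the transition state.

B: How did the forecaster get from there to a barrier?

A: The forecaster reasoned that the free amino group on C5 would push its lone pair toward C5 as the bond to N9 lengthened. It reasoned that this push would make the cleavage cheaper. Against that, the forecaster argued that a hydrogen would have to be pulled from a saturated carbon with no anionic or radical help, and it mistook that carbon for an unactivated one, though C7 is α to the amine nitrogen N9. It thought that a strong carbon-nitrogen single bond would have to give way in a neutral closed-shell molecule. The forecaster concluded that the amino push should bring the cost below that of an all-carbon analogue.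

B: And the geometry?

A: The forecaster pictured the usual look of cyclic hydrogen-transfer fragmentations. It expected a clearly stretched heavy-atom bond and an elongated bond from C7 to the hydrogen, with the hydrogen close to midway. The forecaster reasoned that the amino push would let the cleavage at C5 trail the hydrogen motion somewhat, and it guessed a central transition state.

B: Then take the hydrogen. Where is it at the saddle point?

A: It starts with C7-H7 measuring 1.11 Å at the reactant end of the path. The optimised saddle point has C7-H7 measuring 1.47 Å at the transition state. The forecast of 1.38 Å for C7-H7 was 0.09 Å too short, which counts as a hit.

B: How close has it come to C8?

A: On that side, C8-H7 at the transition state, 1.32 Å, is shorter than C7-H7, 1.47 Å.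

B: Now the heavy-atom bond.

A: The calculation finds C5-N9 measuring 1.47 Å at the reactant end of the path and C5-N9 measuring 1.85 Å at the transition state. On this length, the forecast of 2.05 Å for C5-N9 was 0.20 Å too long.

B: What moves in the imaginary mode?

A: The saddle point has a single imaginary frequency of 1007i cm-1. Within that mode, C7-H7 makes up 52% of the stretching of the three forming and breaking bonds in the imaginary mode, C8-H7 makes up 45% of the stretching of the three forming and breaking bonds in the imaginary mode, and C5-N9 makes up 3% of the stretching of the three forming and breaking bonds in the imaginary mode.

B: I want bond orders next. Which kind?

A: Here the charges are IAO charges and the bond orders are of Wiberg's kind, in the IAO basis. For the hydrogen, C7-H7 has covered 58% of the way to its product bond order at the transition state and C8-H7 has covered 57% of the way to its product bond order. For the bond at the orthoamide carbon, C5-N9 has covered 48% of the way to its product bond order.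

B: And the average over the three?

A: Computed over all of them, the three forming and breaking bonds have made 54% of their change in bond order on average. The blind forecast that the transition state would be central holds: the transition state is central.

B: How do the bonds that only change their order stand?

A: The ring also carries a C7-N9 bond order of 1.45 at the transition state, a C5-N6 bond order of 1.28 and a C8-N6 bond order of 1.33.

B: Does the path show any pause?

A: Followed from end to end, along the path the bonds change in one stage.

B: Now the energies. On what footing?

A: Throughout, the level is B3LYP-D3(BJ)/def2-SVP in the gas phase and the energies are given in electronic energy, unless something else is named; a barrier is counted from the minimum at the reactant end of the path. The two ends of the path are separated by a reaction energy of 4.9 kcal/mol in electronic energy between the minima at the two ends of the path at B3LYP-D3(BJ)/def2-SVP in the gas phase.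

B: How high is the climb with the bigger basis?

A: One functional yields a barrier of 45.3 kcal/mol in electronic energy above the minimum at the reactant end of the path at M06-2X/def2-TZVP//B3LYP-D3(BJ)/def2-SVP in the gas phase. The other yields a barrier of 45.8 kcal/mol in electronic energy above the minimum at the reactant end of the path at ωB97M-V/def2-TZVP//B3LYP-D3(BJ)/def2-SVP in the gas phase.

B: And on the surface where the geometry was optimised?

A: There the saddle point stands at a barrier of 40.0 kcal/mol in electronic energy above the minimum at the reactant end of the path at B3LYP-D3(BJ)/def2-SVP in the gas phase. For that number, the blind forecast of 36.0 kcal/mol for the barrier in electronic energy above the minimum at the reactant end of the path at B3LYP-D3(BJ)/def2-SVP in the gas phase was 4.0 kcal/mol too low.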